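What happens to the bonds in `CC[B:3](CC)[CH2:4][C:6](c1ccco1)=[O:1]>>CC[B:3](CC)[O:1][C:6](c1ccco1)=[CH2:4]`, and what barrier belongs to this step? The bond B3-O1 has to be made and the bond B3-C4 has to be broken. The step drawn here, read from left to right, is a 1,3-shift of boron from carbon to oxygen in an alpha-boryl ketone. The reactant is a ketone. Its carbonyl carbon C6 carries the double bond to O1, a single bond to the methylene carbon C4, and a furan ring, joined through the ring carbon next to the ring oxygen. C4 bears two hydrogens and links C6 to boron. B3 is three-coordinate in the reactant: it bears two ethyl groups and C4. O1 is bonded to C6 alone. The atoms B3, C4, C6 and O1 form an open chain in the reactant, with B3 and O1 at its two ends. In the product, B3-O1 is the new bond: O1 now bears C6 and B3, and B3 bears O1 and the two ethyl groups. C4-C6 rises to a double bond and C6-O1 drops to a single bond, and C4 is now a methylene end bound to C6 alone. In this class one molecule passes through the saddle point; its barriers here are measured from the reactant at its lowest located minimum, at B3LYP-D3(BJ)/def2-SVP, gas phase, on that level's own geometries and harmonic frequencies. The zero-point energy is the vibrational energy left at absolute zero; the saddle point's share less the starting point's is added to the electronic barrier. In electronic energy the barrier is 9.4 kcal/mol, with zero-point energy 9.5 kcal/mol: this step's correction comes to +0.1 kcal/mol. The corrections of 88 counted steps of the class have a median of -1.4 kcal/mol; four fifths lie from -2.0 kcal/mol to -0.1 kcal/mol; the step told here lies over that range. The rule to carry over: electronic barrier less 1.4 kcal/mol gives the barrier with zero-point energy, within 1.3 kcal/mol for at least four in five counted steps. For this step the median correction gives 8.0 kcal/mol, the computed barrier 9.5 kcal/mol: a gap of 1.5 kcal/mol, outside the margin.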